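`COC(=O)[C:1]1=[C:7](C(=O)C(F)(F)F)[N:6](C)[C:9](=[O:8])[C:5]1=[O:2]`

The bonds to be made and broken start at C9: N6-C9 and C9-C5 in `COC(=O)[C:1]1=[C:7](C(=O)C(F)(F)F)[N:6](C)[C:9](=[O:8])[C:5]1=[O:2]>>COC(=O)[C:1](/[C:7](C(=O)C(F)(F)F)=[N:6]/C)=[C:5]=[O:2].[C-:9]#[O+:8]`. As drawn, from left to right, this step is a loss of carbon monoxide from a pyrrole-2,3-dione to an imidoylketene.

Reactant, as drawn: a five-membered ring of C1, C7, N6, C9 and C5. C1 and C7 share the ring's carbon-carbon double bond. C1 bears the methyl ester group, C7 the trifluoroacetyl group, and N6 a methyl group. C9 and C5 are neighbouring ring carbonyl carbons: C9 carries O8 and C5 carries O2, each by a double bond. C9 sits between N6 and C5, and its two ring bonds are the two that break.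

N6-C9 breaks. C9-C5 breaks. That takes C9 and O8 out of the ring as a separate molecule, `[C-:9]#[O+:8]`, and C9-O8 rises to a triple bond. No new pair of atoms is joined anywhere in this step; every other change is a change of order between atoms already bonded.

The ring is gone in the other product, the open chain `C/[N:6]=[C:7](\C(=O)C(F)(F)F)[C:1](=[C:5]=[O:2])C(=O)OC`. N6-C7 rises to a double bond, and N6 now bears C7 and its methyl group, an imine nitrogen. C1-C7 drops to a single bond. C5-C1 rises to a double bond, and C5 now stands between C1 and O2 as the ketene unit, with C5-O2 a double bond on both sides as drawn. C1 keeps the ester group, and C7 keeps the trifluoroacetyl group.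

Counted from the reactant at its lowest located minimum: electronic energies, gas phase, geometries from B3LYP-D3(BJ)/def2-SVP throughout. 39.9 kcal/mol at B3LYP-D3(BJ)/def2-SVP, 37.2 kcal/mol at ωB97M-V/def2-TZVP: this step's barrier moves by -2.7 kcal/mol between the two. The class's own record, 84 steps computed alike: a median move of -2.6 kcal/mol, eight of ten from -3.9 kcal/mol to -1.6 kcal/mol: this step lies inside that span. For a next step of this class computed alike: add the class's median to the barrier at B3LYP-D3(BJ)/def2-SVP and allow for 1.3 kcal/mol: so near the sum came to the barrier at ωB97M-V/def2-TZVP in eight of ten or more of these steps. This step's own sum, 37.3 kcal/mol, misses its barrier at ωB97M-V/def2-TZVP by 0.1 kcal/mol: within the allowance.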